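`CC(=O)O[CH:2]=[CH2:7].C[C:6](=[O:5])[O:10][OH:4]`

Which bonds have to be made and broken among C2, C7, O4, H4, O5 and O10 in `CC(=O)O[CH:2]=[CH2:7].C[C:6](=[O:5])[O:10][OH:4]>>CC(=O)O[C@@H:2]1[CH2:7][O:4]1.C[C:6]([OH:5])=[O:10]`?

As drawn, from left to right, this step is an epoxidation of an alkene by a peracid (the Prilezhaev reaction).

Which bonds are new, and which are gone? On the product side, C7-O4, C2-O4 and H4-O5 are new, while O4-H4 and O4-O10 are gone.

What are the molecules on the left? `[CH2:7]=[CH:2]OC(C)=O` is vinyl acetate. Its alkene carbons are C2 and C7: C2 carries one hydrogen and the acetate oxygen, and C7 is a methylene end. `C[C:6](=[O:5])[O:10][OH:4]` is peracetic acid. Its C6 carries a methyl group, is double-bonded to O5 and is singly bonded to O10, and O10 is joined to O4, which carries H4.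

What are the molecules on the right? `CC(=O)O[C@@H:2]1[CH2:7][O:4]1` is an epoxide, with a three-membered ring of C2, C7 and O4. C7-C2 drops to a single bond within that ring, and the acetate oxygen stays on C2. `C[C:6](=[O:10])[OH:5]` is acetic acid. In it, C6-O5 drops to a single bond and O10-C6 rises to a double bond.

Where do the moving atoms end up? O4 passes from O10 to the two alkene carbons, and H4 passes from O4 to O5.

Electronic energies in the gas phase are used throughout; the geometries come from B3LYP-D3(BJ)/def2-SVP and stay the same at both levels; each reaction energy is taken between the separate, relaxed molecules of the two sides.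

The reaction energy of this step is -47.7 kcal/mol at B3LYP-D3(BJ)/def2-SVP, -45.5 kcal/mol at B3LYP-D3(BJ)/def2-TZVP, a shift of +2.2 kcal/mol.

For this class (503 counted steps), the same change of level shifts the reaction energy by +2.8 kcal/mol in the median, by +2.3 kcal/mol to +3.4 kcal/mol in eight of ten; this step is among those counted and lies under that span.

Given a further step of the class, add 2.8 kcal/mol to its reaction energy at B3LYP-D3(BJ)/def2-SVP to estimate the one at B3LYP-D3(BJ)/def2-TZVP, usually to within 0.6 kcal/mol, that span's farthest reach from its median; the margin tells how well the one level can stand in for the other in this class, not how accurate either is.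

For this step the rule yields -47.7 kcal/mol plus 2.8 kcal/mol, that is -44.9 kcal/mol, where B3LYP-D3(BJ)/def2-TZVP gives -45.5 kcal/mol, 0.6 kcal/mol away, inside the margin; since the margin is the span's longer side, a step beyond the end nearer the median can still lie inside it.

How often such an estimate holds was counted on some computed cases of the class; for further cases it may hold less often.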